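On the diene `Cl/[CH:9]=[CH:8]/[CH:7]=[CH2:6]`, the same in all four members, a chlorine atom sits on the reacting terminus C9, and the other reacting terminus, C6, is a methylene end. On the dienophile, here `COC(=O)[C:2](F)=[CH2:1]`, C1 is a methylene end and C2 carries the ester group and a second group, the one that varies along the series. For the fluoro member the step is drawn as `Cl/[CH:9]=[CH:8]/[CH:7]=[CH2:6].COC(=O)[C:2](F)=[CH2:1]>>COC(=O)[C@@:2]1(F)[CH2:6][CH:7]=[CH:8][C@H:9](Cl)[CH2:1]1`. Two bonds form, C6-C2 and C9-C1, and a six-membered ring closes. C7-C8 rises to a double bond, and C6-C7, C8-C9 and C2-C1 each drops to a single bond. At the transition state the reacting atoms form a ring of six atoms in every member.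

The varying group stands directly on C2, a reacting atom, beside the ester group on the same carbon. As drawn, the members fall into two groups. In `[CH2:1]=[C:2](F)C(=O)OC`, `[CH2:1]=[C:2](Br)C(=O)OC` and `[CH2:1]=[C:2](Cl)C(=O)OC` a halogen atom is bound to C2: fluorine, bromine and chlorine in the fluoro, bromo and chloro members. In `[CH2:1]=[C:2](CO)C(=O)OC`, the hydroxymethyl member, a carbon atom is bound to C2, and that carbon bears a hydroxyl group.

How high does each barrier stand, and which other quantity changes from member to member along with it? Unless something else is named, an energy here is an electronic energy at ωB97M-V/def2-TZVP on geometries from B3LYP-D3(BJ)/def2-SVP in the gas phase, and a barrier is counted from the separated molecules. Between two of the halogen members, the barrier in electronic energy above the separated molecules at ωB97M-V/def2-TZVP//B3LYP-D3(BJ)/def2-SVP in the gas phase for the bromo member, 17.9 kcal/mol, is lower than that for the fluoro member, 19.1 kcal/mol. The next pair sets a halogen member beside the carbon-bound group: the barrier in electronic energy above the separated molecules at ωB97M-V/def2-TZVP//B3LYP-D3(BJ)/def2-SVP in the gas phase for the chloro member, 18.3 kcal/mol, and that for the hydroxymethyl member, 18.1 kcal/mol, are about the same. Over all four, the calculation finds a range of 1.2 kcal/mol between the lowest and the highest value of the barrier in electronic energy above the separated molecules at ωB97M-V/def2-TZVP//B3LYP-D3(BJ)/def2-SVP in the gas phase in the series. The same structures also carry a range of 2.7 kcal/mol between the lowest and the highest value of the barrier in electronic energy above the separated molecules at B3LYP-D3(BJ)/def2-SVP in the gas phase in the series.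

Now the reaction energies. Closing the ring to `COC(=O)[C@@]1(F)CC=C[C@H](Cl)C1` comes with a reaction energy for the fluoro member of -49.2 kcal/mol in electronic energy between the separate, relaxed molecules of the two sides at ωB97M-V/def2-TZVP//B3LYP-D3(BJ)/def2-SVP in the gas phase. The adduct `COC(=O)[C@@]1(Br)CC=C[C@H](Cl)C1` stands at a reaction energy for the bromo member of -50.6 kcal/mol in electronic energy between the separate, relaxed molecules of the two sides at ωB97M-V/def2-TZVP//B3LYP-D3(BJ)/def2-SVP in the gas phase. Formation of `COC(=O)[C@@]1(Cl)CC=C[C@H](Cl)C1` brings a reaction energy for the chloro member of -49.7 kcal/mol in electronic energy between the separate, relaxed molecules of the two sides at ωB97M-V/def2-TZVP//B3LYP-D3(BJ)/def2-SVP in the gas phase. For `COC(=O)[C@]1(CO)CC=C[C@@H](Cl)C1` the computed value is a reaction energy for the hydroxymethyl member of -46.7 kcal/mol in electronic energy between the separate, relaxed molecules of the two sides at ωB97M-V/def2-TZVP//B3LYP-D3(BJ)/def2-SVP in the gas phase.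

The distances of the new bonds are next. What separates C6 from C2 at the saddle point? In rising order of the length of C6-C2 at the transition state: the fluoro member, 2.35 Å; the bromo member, 2.41 Å, and the chloro member, 2.41 Å, and the hydroxymethyl member, 2.42 Å, about the same. At the other new bond, the optimised structures have C9-C1 measuring 2.15 Å at the transition state of the fluoro member and C9-C1 measuring 2.10 Å at the transition state of the bromo member. The remaining two members have C9-C1 measuring 2.11 Å at the transition state of the chloro member and C9-C1 measuring 2.14 Å at the transition state of the hydroxymethyl member.

How far has each new bond come in terms of bond order? Bond orders are Wiberg bond orders in the IAO basis, at B3LYP-D3(BJ)/def2-SVP. C6-C2 has made 29% of its change in bond order at the transition state of the fluoro member, and C9-C1 has made 41% of its change in bond order. C6-C2 has made 27% of its change in bond order at the transition state of the bromo member, and C9-C1 has made 43% of its change in bond order. C6-C2 has made 27% of its change in bond order at the transition state of the chloro member, and C9-C1 has made 43% of its change in bond order. C6-C2 has made 26% of its change in bond order at the transition state of the hydroxymethyl member, and C9-C1 has made 40% of its change in bond order. As for the place of the saddle point on the path, the transition state is early in all four members.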